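I start at the reactant end of the path, with the two partners as drawn: `C[C:7]#[N+:4][CH2-:8].N#CC[C:5]1=[CH:2]CCCC1>>C[C:7]1=[N:4][CH2:8][C@H:2]2CCCC[C@@:5]12CC#N`. As drawn, from left to right, this step is a 1,3-dipolar cycloaddition of a nitrile ylide to an alkene.

I take the left partner. C7 carries a methyl group and stands in a triple bond to N4. N4 bears the formal plus charge. C8 is a methylene end, bonded to N4, and it bears the formal minus charge. The chain C7, N4, C8 is the part that reacts.

Now the right partner. It is a six-membered carbon ring with one double bond. That double bond joins C5 and C2. C5 also carries a cyanomethyl group, and C2 carries one hydrogen.

Next I read the right side of the arrow. The product holds a five-membered ring fused to a six-membered ring. C7, N4, C8, C2 and C5 are the atoms of the new ring. Two bonds form, C7-C5 and C8-C2. C5-C2 drops to a single bond. C7 keeps its methyl group and now stands in a double bond to N4. C5 keeps its cyanomethyl group, and the cyano group stays as drawn. C5 and C2 both become stereocentres.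

Those are the structures. What the path does between them is still open, and I fix my terms for it. The setting, unless another is named: electronic energy, B3LYP-D3(BJ)/def2-SVP, the gas phase, with a barrier measured from the complex of the two partners. The bond orders are of Wiberg's kind, in the IAO basis and the charges are IAO charges.

I look at the two gaps that must close, C7 to C5 and C8 to C2. 26% into the stretch of the path in which the bonds change, the electronic energy at B3LYP-D3(BJ)/def2-SVP in the gas phase stands at 10.5 kcal/mol above the complex of the two partners; C7-C5 is 2.49 Å long (bond order 0.14), C8-C2 is 2.61 Å long (0.15).

Where does the transition state lie? The transition state comes at 39% of the stretch of the path in which the bonds change. In the calculation, that saddle point carries a barrier that comes to 12.0 kcal/mol in electronic energy above the complex of the two partners at B3LYP-D3(BJ)/def2-SVP in the gas phase, and right beside it stands a barrier that comes to 13.3 kcal/mol in electronic energy above the complex of the two partners at ωB97M-V/def2-TZVP//B3LYP-D3(BJ)/def2-SVP in the gas phase.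

Do C7-C5 and C8-C2 change together, or one after the other? Along the path C8-C2 and C7-C5 change together.

I go on along the path and read C7-C5 and C8-C2 once more. 49% into the stretch of the path in which the bonds change, the electronic energy at B3LYP-D3(BJ)/def2-SVP in the gas phase stands at 10.3 kcal/mol above the complex of the two partners; C7-C5 is 2.26 Å long (bond order 0.39), C8-C2 is 2.32 Å long (0.42).

From the point at 49% of that stretch the energy has 70.8 kcal/mol yet to fall to the minimum at the product end of the path. The calculation gives a reaction energy that comes to -60.5 kcal/mol in electronic energy between the minima at the two ends of the path at B3LYP-D3(BJ)/def2-SVP in the gas phase. This step's reaction energy is better taken from ωB97M-V/def2-TZVP, which on the same geometries gives -69.8 kcal/mol.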